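`[CH:6]#[N+:3][CH2-:8].COC(=O)[C:9](OC(C)=O)=[CH2:5]`

C6-C9 and C8-C5 are the two new bonds to be made in `[CH:6]#[N+:3][CH2-:8].COC(=O)[C:9](OC(C)=O)=[CH2:5]>>COC(=O)[C@@:9]1(OC(C)=O)[CH:6]=[N:3][CH2:8][CH2:5]1`, and C9-C5 drops to a single bond. No two bonded atoms come apart.

As drawn, from left to right, this step is a 1,3-dipolar cycloaddition of a nitrile ylide to an alkene.

What are the two molecules on the left? The ylide `[CH:6]#[N+:3][CH2-:8]` is a chain of three heavy atoms. C6 carries one hydrogen and a triple bond to N3, N3 carries the formal positive charge, and C8, a methylene end, carries the formal negative charge. The alkene `[CH2:5]=[C:9](OC(C)=O)C(=O)OC` has a methylene end at C5, and its other alkene carbon, C9, carries a methyl ester group and an acetoxy group.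

What stands on the right? The product `COC(=O)[C@@:9]1(OC(C)=O)[CH:6]=[N:3][CH2:8][CH2:5]1` is a single uncharged molecule with a ring of five atoms. Its ring runs from C9 through C6, N3, C8 and C5 and back to C9. The triple bond of the ylide appears here as a double bond between C6 and N3.

What sits at the reacting atoms in the product? C9 is bonded to C6, C5, the ester carbon and the acetoxy oxygen, and it is drawn with one defined configuration. C6 carries one hydrogen, while C5 and C8 are methylene groups.

All energies are electronic energies in the gas phase; both levels are run on one set of geometries, from B3LYP-D3(BJ)/def2-SVP; a reaction energy is the difference between the separate, relaxed molecules of the two sides. This step's reaction energy reads -72.9 kcal/mol at M06-2X/def2-TZVP and -76.8 kcal/mol at ωB97M-V/def2-TZVP; that is a shift of -3.9 kcal/mol. For this class (262 counted steps), the shift has a median of -3.8 kcal/mol, eight of ten from -4.3 kcal/mol to -3.4 kcal/mol; this step is among those counted and lies inside that span. As to a further step of the class, the estimate of the reaction energy at ωB97M-V/def2-TZVP is the value at M06-2X/def2-TZVP less 3.8 kcal/mol, allowing 0.5 kcal/mol, as far as that span reaches from the median; that margin is on the change of level alone. Applied to this step, the rule turns -72.9 kcal/mol into -76.7 kcal/mol (less 3.8 kcal/mol); the calculation at ωB97M-V/def2-TZVP has -76.8 kcal/mol; the two values lie 0.1 kcal/mol apart, inside the margin.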